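As drawn, the azide `N#CC[N:2]=[N+:3]=[N-:5]` carries a cyanomethyl group on N2, the nitrogen at one end of its chain of three. N5 at the other end bears no substituent, and N3 stands between them. The alkyne `[CH:6]#[C:7][Si](C)(C)C` has a trimethylsilyl group on C7 and a hydrogen on C6. Each partner thus offers one substituted end and one end without a group of any size. Whichever way the ends meet, the product is a five-membered ring of three nitrogens and two carbons.

The fork lies in the pairing of these ends. In the substituted carbon at terminal nitrogen path, N2-C6 and N5-C7 form and the product is `C[Si](C)(C)[c:7]1[cH:6][n:2](CC#N)[n:3][n:5]1`, with C6 standing between the two groups on the ring. In the substituted carbon at substituted nitrogen path, N2-C7 and N5-C6 form and the product is `C[Si](C)(C)[c:7]1[cH:6][n:5][n:3][n:2]1CC#N`, with the trimethylsilyl and cyanomethyl groups on neighbouring ring atoms. N3 stays bonded to N5 and C6 stays bonded to C7 on either path, and both pairs end up as ring bonds.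

From these structures the forecaster reasoned that the cyano group would pull electron density out of the azide, and mistakenly took this to leave N2 as the more electrophilic end, which in an azide is the terminal nitrogen, N5. It thought that C6 would carry the larger share of the alkyne's frontier density, and that, on that view of N2, this would mildly favour pairing C6 with N2 and C7 with N5. The silyl group was thought to have only a weak electronic bias between the two alkyne carbons. The forecaster expected that the silyl methyl groups would run into the methylene and cyano group as N2-C7 closed. It expected an unhindered approach on the other path, where the silyl group would meet only the small terminal nitrogen. The forecaster judged that the substituted carbon at terminal nitrogen path would have the lower barrier.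

The level is ωB97M-V/def2-TZVP//B3LYP-D3(BJ)/def2-SVP in the gas phase and the energies are given in electronic energy, unless something else is named; a barrier is counted from the separated molecules. On the two barriers, the blind forecast that the substituted carbon at terminal nitrogen path would have the lower barrier does not hold: the barrier in electronic energy above the separated molecules at ωB97M-V/def2-TZVP//B3LYP-D3(BJ)/def2-SVP in the gas phase on the substituted carbon at substituted nitrogen path, 17.9 kcal/mol, and that on the substituted carbon at terminal nitrogen path, 16.9 kcal/mol, are about the same. Expressed as a gap, the barrier in electronic energy above the separated molecules at ωB97M-V/def2-TZVP//B3LYP-D3(BJ)/def2-SVP in the gas phase of the substituted carbon at terminal nitrogen path and that of the substituted carbon at substituted nitrogen path lie 1.0 kcal/mol apart, which counts as about the same. The substituted carbon at terminal nitrogen path and the substituted carbon at substituted nitrogen path lie too close to name a winner.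

The bond orders are of Wiberg's kind, in the IAO basis, at B3LYP-D3(BJ)/def2-SVP. On that measure, how far have the new bonds come at each transition state? The transition state is early in both paths. Set side by side, the mean share of their change in bond order that the two forming bonds have made at the transition state of the substituted carbon at substituted nitrogen path, 24%, and that at the transition state of the substituted carbon at terminal nitrogen path, 22%, are about the same.

The two bonds of each path can then be taken one at a time. Take the path where C7 meets N5. There, N2-C6 stands at 22% of its change in bond order at the transition state of the substituted carbon at terminal nitrogen path, and N5-C7 stands at 23% of its change in bond order. N5-C7 and N2-C6 are about equally far along at the transition state of the substituted carbon at terminal nitrogen path. Now the path where C7 meets N2. Here, N2-C7 stands at 19% of its change in bond order at the transition state of the substituted carbon at substituted nitrogen path, and N5-C6 stands at 28% of its change in bond order. For the balance between the two forming bonds, the synchronicity at the transition state of the substituted carbon at terminal nitrogen path, 1.00, is larger than that at the transition state of the substituted carbon at substituted nitrogen path, 0.79.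

The two products remain to be compared. They hold the same ring atoms and the same two groups, placed differently. The reaction energy in electronic energy between the separate, relaxed molecules of the two sides at ωB97M-V/def2-TZVP//B3LYP-D3(BJ)/def2-SVP in the gas phase on the substituted carbon at terminal nitrogen path, -67.1 kcal/mol, is higher than that on the substituted carbon at substituted nitrogen path, -69.7 kcal/mol. Returning to the barriers, the barrier in electronic energy above the separated molecules at B3LYP-D3(BJ)/def2-SVP in the gas phase on the substituted carbon at substituted nitrogen path, 10.5 kcal/mol, and that on the substituted carbon at terminal nitrogen path, 10.6 kcal/mol, are about the same.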